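The forecaster thought of a four-centre exchange the moment it saw the structures. Let me introduce the two molecules to you properly: partner A is `[O:9]=[CH:4]O`, which bears C4 and O9, and partner B is `C=[CH:7][NH:6]N`, which bears N6 and C7.

Now read the drawings with me. In partner A, C4 carries a hydroxyl group and a double bond to O9. In partner B, N6 carries an amino group and a single bond to C7, and C7 is the inner carbon of a vinyl group. Which bonds must change? N6-C4 forms, C7-O9 forms, N6-C7 breaks, and C4-O9 drops to a single bond. Now picture the product: C4 bears the hydroxyl group, O9 and N6, and O9 links C4 to the vinyl group. The vinyl group has moved from nitrogen to oxygen, and the amino group stays on N6. The reacting atoms C4, O9, C7 and N6 form a ring of four atoms at the transition state.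

What would you make of such a ring with only those structures in hand? The forecaster reasoned that a thermal exchange through a four-membered cyclic array was symmetry-unfavourable. It expected a barrier in the range of forbidden four-centre exchanges. How far along the path should the saddle point lie? The forecaster judged the overall change to be roughly thermoneutral to mildly endothermic, and it argued for a transition state about midway along the path. And the bonds? The forecaster expected the forming bond N6-C4 and the breaking bond N6-C7 to be stretched by similar margins at the saddle point.

Now let the calculation speak, and start with the geometry. Take the new bond from nitrogen to the formyl carbon. The optimised structures give N6-C4 at 1.42 Å at the product end of the path and N6-C4 at 1.53 Å at the transition state. The forecast of 1.90 Å for N6-C4 came out 0.37 Å too long. Next comes the bond that is lost. The path opens with N6-C7 at 1.36 Å at the reactant end of the path and reaches N6-C7 at 1.73 Å at the transition state. The forecast of 2.00 Å for N6-C7 came out 0.27 Å too long. What of the second new bond? You find C7-O9 at 1.73 Å, then C7-O9 at 1.36 Å at the product end of the path.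

How high is the climb? For every energy that comes, barriers are counted from the separated molecules; unless something else is named they are given in electronic energy, in the gas phase, at ωB97M-V/def2-TZVP//B3LYP-D3(BJ)/def2-SVP. Deforming partner A costs an electronic distortion energy of partner A of 35.3 kcal/mol at B3LYP-D3(BJ)/def2-SVP in the gas phase. Partner B demands an electronic distortion energy of partner B of 57.3 kcal/mol at B3LYP-D3(BJ)/def2-SVP in the gas phase. Between the two deformed partners you then have an electronic interaction energy of -30.5 kcal/mol between the two distorted partners at the transition state at B3LYP-D3(BJ)/def2-SVP in the gas phase. The 35.3 kcal/mol of electronic energy to distort partner A, the 57.3 kcal/mol of electronic energy to distort partner B and the electronic interaction energy of -30.5 kcal/mol between them add up to the barrier of 62.1 kcal/mol in electronic energy above the separated molecules at B3LYP-D3(BJ)/def2-SVP in the gas phase. The figure to carry away is a barrier of 60.5 kcal/mol in electronic energy above the separated molecules at ωB97M-V/def2-TZVP//B3LYP-D3(BJ)/def2-SVP in the gas phase. The blind forecast of 50.0 kcal/mol for the barrier in electronic energy above the separated molecules at ωB97M-V/def2-TZVP//B3LYP-D3(BJ)/def2-SVP in the gas phase came out 10.5 kcal/mol too low.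

Now for the look of the transition state. The bond orders are of Wiberg's kind, in the IAO basis and the charges are IAO charges, at B3LYP-D3(BJ)/def2-SVP. Start from the bond orders: you read N6-C4 with a bond order of 0.83 at the transition state, C7-O9 with a bond order of 0.54 and N6-C7 with a bond order of 0.62. The fourth side of the ring has C4-O9 with a bond order of 1.11. And the charge between the partners? Partner A has taken up 0.25 e of charge at the transition state, and partner B has given up 0.25 e of charge at the transition state. How far has each bond come? N6-C4 has made 79% of its change in bond order at the transition state. C7-O9 has made 51% of its change in bond order, and N6-C7 has made 50% of its change in bond order. The three forming and breaking bonds have made 60% of their change in bond order on average. Along the path the bonds change in one stage, and along the path N6-C4 changes before C7-O9. The blind forecast that the transition state would be central holds: the saddle point is central.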